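I start with the drawing. The reaction as drawn is `C/[C:2]([CH3:5])=[CH:4]/[CH-:7][N+:8]#[C:9]c1ccccc1>>C[C:2](=[CH2:5])/[CH:4]=[CH:7]\[N:8]=[CH:9]\c1ccccc1`. The nitrile carbon C9 carries a phenyl group. N8, next to it, holds the plus charge. C7, next to that, holds the minus charge. C7 is bonded to C4, and C4 is double-bonded to C2. C2 carries two methyl groups. One of them is C5, and it holds H5. H5 has to travel from C5 to C9. H5-C9 forms. H5-C5 breaks. C5-C2 rises to a double bond. C4-C7 rises to a double bond. C2-C4 drops to a single bond. N8-C9 drops from a triple to a double bond.

The step drawn here, read from left to right, is a [1,6] shift of hydrogen from a methyl group, cis to the dipole on the far carbon of the vinyl group, to the nitrile carbon of a C-vinyl nitrile ylide, giving a 2-azatriene.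

I fix the structures now. The saddle point and the minima on both sides are optimised at B3LYP-D3(BJ)/def2-SVP. Every other level is a single point on those structures. Two questions stay open. How high is the barrier at each level? What reaction energy does each level give?

I need a convention for the energies. What follows is electronic energy at B3LYP-D3(BJ)/def2-SVP in the gas phase, with each barrier counted from the reactant at its lowest located minimum, wherever nothing else is named.

I take the shifts one level at a time. I keep the functional and change the basis set: in electronic energy in the gas phase, the change from B3LYP-D3(BJ)/def2-SVP to B3LYP-D3(BJ)/def2-TZVP//B3LYP-D3(BJ)/def2-SVP raises the barrier, counted from the reactant at its lowest located minimum, by 1.4 kcal/mol. Next I change the functional as well: in electronic energy in the gas phase, the change from B3LYP-D3(BJ)/def2-SVP to M06-2X/def2-TZVP//B3LYP-D3(BJ)/def2-SVP raises the barrier, counted from the reactant at its lowest located minimum, by 3.9 kcal/mol. Then comes another functional with that basis set: in electronic energy in the gas phase, the change from B3LYP-D3(BJ)/def2-SVP to PBE0-D3(BJ)/def2-TZVP//B3LYP-D3(BJ)/def2-SVP moves the barrier, counted from the reactant at its lowest located minimum, by 0.3 kcal/mol: the two values count as about the same. The last level brings a new functional and a new basis set: in electronic energy in the gas phase, the change from B3LYP-D3(BJ)/def2-SVP to ωB97X-D/6-311+G(d,p)//B3LYP-D3(BJ)/def2-SVP raises the barrier, counted from the reactant at its lowest located minimum, by 1.7 kcal/mol.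

Now I want the barriers themselves, in that order of levels. One set of structures, the saddle point and the minima on both sides as optimised at B3LYP-D3(BJ)/def2-SVP, gives a barrier in electronic energy above the reactant at its lowest located minimum in the gas phase of 12.5 kcal/mol at B3LYP-D3(BJ)/def2-SVP, 13.9 kcal/mol at B3LYP-D3(BJ)/def2-TZVP, 16.4 kcal/mol at M06-2X/def2-TZVP, 12.2 kcal/mol at PBE0-D3(BJ)/def2-TZVP and 14.2 kcal/mol at ωB97X-D/6-311+G(d,p).

The reaction energies come last, and I keep the order. The step starts with a reaction energy of -24.9 kcal/mol between the reactant and the product, each at its lowest located minimum, in electronic energy at B3LYP-D3(BJ)/def2-SVP in the gas phase. Keeping the functional and changing the basis set gives a reaction energy of -25.1 kcal/mol between the reactant and the product, each at its lowest located minimum, in electronic energy at B3LYP-D3(BJ)/def2-TZVP//B3LYP-D3(BJ)/def2-SVP in the gas phase. Next stands a reaction energy of -26.8 kcal/mol between the reactant and the product, each at its lowest located minimum, in electronic energy at M06-2X/def2-TZVP//B3LYP-D3(BJ)/def2-SVP in the gas phase. Then I write down a reaction energy of -25.0 kcal/mol between the reactant and the product, each at its lowest located minimum, in electronic energy at PBE0-D3(BJ)/def2-TZVP//B3LYP-D3(BJ)/def2-SVP in the gas phase. The list closes with a reaction energy of -26.3 kcal/mol between the reactant and the product, each at its lowest located minimum, in electronic energy at ωB97X-D/6-311+G(d,p)//B3LYP-D3(BJ)/def2-SVP in the gas phase.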